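`O[CH:3]=[CH2:2].C=[C:5]1N(C)[C:8]1=O`

The bonds to be made and broken run between C3, C2, C5 and C8 in `O[CH:3]=[CH2:2].C=[C:5]1N(C)[C:8]1=O>>C=[C:5]1N(C)[C:8](=O)[CH2:2][CH:3]1O`. Two carbon-carbon bonds form, a carbon-carbon bond breaks and a carbon-carbon double bond becomes a single bond: this step and the other members of its class, steps that start from two molecules, taken from a public data set and computed anew, share this pattern of bonds. The class takes in which changing bonds share an atom and leaves out all else in a structure; in size the members go up to 10 non-hydrogen atoms.

One molecule, `[CH2:2]=[CH:3]O`, is vinyl alcohol: C3 carries the hydroxyl group and one hydrogen, and C2, the methylene end, is joined to C3 by the double bond. The other molecule, `C=[C:5]1[C:8](=O)N1C`, is a three-membered ring of C5, a nitrogen and C8. That nitrogen bears a methyl group. C8 is a carbonyl carbon bonded to the nitrogen, an amide link inside the ring, and C5 carries an exocyclic methylene group. The ring bond C8-C5 joins the carbonyl carbon directly to the carbon with the methylene group.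

C3-C5 forms, linking the carbon with the hydroxyl group to that ring carbon. C2-C8 forms, linking the methylene end of vinyl alcohol to the carbonyl carbon. C8-C5 breaks, and C3-C2 drops to a single bond. At the saddle point C3, C2, C8 and C5 form a ring of four atoms.

The product, `C=[C:5]1[CH:3](O)[CH2:2][C:8](=O)N1C`, has a new five-membered ring of C5, C3, C2, C8 and the nitrogen, in which C3 holds the hydroxyl group, C2 is a ring methylene group bonded to the carbonyl carbon C8, and C5 holds its exocyclic methylene group and is bonded to C3.

In this class two molecules meet at the saddle point; its barriers here are measured from the separated molecules, at B3LYP-D3(BJ)/def2-SVP, on that level's own geometries and harmonic frequencies, each gas ideal at 1 atm, 298.15 K. Zero-point energy, thermal enthalpy and entropy all change on the way up; the first two changes, and minus the temperature times the third, make the electronic barrier a free energy of activation. This step has an electronic barrier of 34.8 kcal/mol; in free energy it stands at 48.4 kcal/mol: a correction of +13.6 kcal/mol. +13.4 kcal/mol is the entropy term by itself: where two molecules moved and turned freely, one unit does so at the saddle point, and the rest has become vibration. 186 steps counted for the class: a median correction of +13.8 kcal/mol, four in five between +12.2 kcal/mol and +15.2 kcal/mol; this step's correction lies inside that range. With 13.8 kcal/mol added, the electronic barrier met the barrier in free energy within 1.6 kcal/mol in at least four of five counted steps; the same serves for a further step of the class. Checked on this step itself: 48.6 kcal/mol from the rule, 48.4 kcal/mol from the calculation, a distance of 0.2 kcal/mol, inside the margin.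

How often such an estimate holds was counted on some computed cases of the class; for further cases it may hold less often.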